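Note to self: one saddle point, several barriers, so keep track of what each number counts from.

Start with the drawing: `COC[C:4]#[N+:1][N-:5]/[C:2](C)=[N:7]/C1CC1>>COC[c:4]1[n:1][n:5][c:2](C)[n:7]1C1CC1`. C4 carries a methoxymethyl group, C2 a methyl group and N7 a cyclopropyl group. Along the open chain the reacting atoms run C4, N1, N5, C2, N7, with the formal plus charge on N1 and the formal minus charge on N5. The two ends of that chain are C4 and N7, so joining them closes a ring. The product ring has five atoms.

As drawn, from left to right, this step is a ring closure of an N-imidoyl nitrile imine to a 4H-1,2,4-triazole.

One new bond is drawn, C4-N7, and nothing breaks as drawn. C4-N1 is drawn triple on the left and stands inside the ring on the right. N5-C2 gains double-bond character. C2-N7 drops to a single bond.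

Open questions for this step. How high is the climb to the saddle point? Where is that climb counted from? What becomes of the number on the same geometries at other levels? Where does the step end up?

For the energies, here the level is ωB97M-V/def2-TZVP//B3LYP-D3(BJ)/def2-SVP in the gas phase, energies are told in electronic energy and a barrier is measured from the reactant at its lowest located minimum, save where something else is named. The climb to the saddle point comes to a 4.7 kcal/mol barrier in electronic energy above the reactant at its lowest located minimum at ωB97M-V/def2-TZVP//B3LYP-D3(BJ)/def2-SVP in the gas phase.

Now the starting point. Only one molecule reacts here, so the choice of zero lies between two minima of that molecule. The path traced from the saddle point has a reactant end of its own, and that end is a second place to count from. Taken from there, the same saddle point has a 3.4 kcal/mol barrier in electronic energy above the minimum at the reactant end of the path at ωB97M-V/def2-TZVP//B3LYP-D3(BJ)/def2-SVP in the gas phase.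

Next comes the level of theory, with the structures left untouched. Keeping the structures of the saddle point and of the minima on both sides as B3LYP-D3(BJ)/def2-SVP gave them, the barrier in electronic energy above the reactant at its lowest located minimum in the gas phase is 5.8 kcal/mol at B3LYP-D3(BJ)/def2-SVP, 6.6 kcal/mol at B3LYP/6-31G(d), 5.9 kcal/mol at B3LYP-D3(BJ)/def2-TZVP, 6.4 kcal/mol at M06-2X/6-311+G(d,p) and 4.7 kcal/mol at ωB97M-V/def2-TZVP.

Each of those values can also be set against the level that produced the geometries. Going through them one at a time, with B3LYP-D3(BJ)/def2-SVP as the reference, B3LYP/6-31G(d)//B3LYP-D3(BJ)/def2-SVP moves the barrier, counted from the reactant at its lowest located minimum, by no more than 0.8 kcal/mol, in electronic energy in the gas phase: the two values count as about the same. Next in the row, with B3LYP-D3(BJ)/def2-SVP as the reference, B3LYP-D3(BJ)/def2-TZVP//B3LYP-D3(BJ)/def2-SVP moves the barrier, counted from the reactant at its lowest located minimum, by no more than 0.1 kcal/mol, in electronic energy in the gas phase: the two values count as about the same. Last in the row, with B3LYP-D3(BJ)/def2-SVP as the reference, M06-2X/6-311+G(d,p)//B3LYP-D3(BJ)/def2-SVP moves the barrier, counted from the reactant at its lowest located minimum, by no more than 0.6 kcal/mol, in electronic energy in the gas phase: the two values count as about the same.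

That leaves the far side of the saddle point, where the five-membered ring stands closed.

The step shows a reaction energy that comes to -62.0 kcal/mol in electronic energy between the minima at the two ends of the path at ωB97M-V/def2-TZVP//B3LYP-D3(BJ)/def2-SVP in the gas phase.

The path has a reaction energy that comes to -54.8 kcal/mol in electronic energy between the minima at the two ends of the path at B3LYP-D3(BJ)/def2-SVP in the gas phase.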